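What happens to this allyl aryl ether when it rearranges, and how high is the barrier of that step?

Read the step as drawn: `C1CC1[c:8]1[c:9]([O:10][CH2:12][CH:11]=[CH2:2])[cH:13][cH:1][cH:5][cH:4]1>>C1CC1[C@:8]1([CH2:2][CH:11]=[CH2:12])[C:9](=[O:10])[CH:13]=[CH:1][CH:5]=[CH:4]1`.

As drawn, from left to right, this step is a Claisen-type [3,3]-sigmatropic rearrangement of an allyl vinyl or allyl aryl ether, sulfide or amine.

The reactant `[CH2:2]=[CH:11][CH2:12][O:10][c:9]1[cH:13][cH:1][cH:5][cH:4][c:8]1C1CC1` is a benzene ring with two neighbouring substituents. C9 bears the ether oxygen O10, and O10 carries the allyl chain, whose methylene C12 is bonded to the oxygen and whose terminal methylene C2 is double-bonded to C11. C8, the ring carbon next to C9, bears a cyclopropyl group and no hydrogen, while C13, on the other side of C9, bears a hydrogen.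

In the step, O10-C12 breaks and C8-C2 forms. The new bond joins the terminal methylene of the chain to the ring carbon that holds the cyclopropyl group. The product `[CH2:12]=[CH:11][CH2:2][C@:8]1(C2CC2)[CH:4]=[CH:5][CH:1]=[CH:13][C:9]1=[O:10]` is a cyclohexadienone. C8 now bears four carbons, among them the cyclopropyl group and the allyl group. C9-O10 rises to a double bond, giving the ketone. C8-C9, C4-C8 and C9-C13 drop to single bonds, while C13-C1 and C5-C4 rise to double bonds. In the chain, C12-C11 rises to a double bond and C11-C2 drops to a single bond, which leaves C12 as the new terminal methylene.

In this class one molecule passes through the saddle point; its barriers here are measured from the reactant at its lowest located minimum, at B3LYP-D3(BJ)/def2-SVP, gas phase, on that level's own geometries and harmonic frequencies.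

Zero-point energy is what a molecule's vibrations keep at absolute zero; a barrier takes in its change from starting point to saddle point.

-1.5 kcal/mol: that is the correction of this step, whose barrier is 33.2 kcal/mol in electronic energy and 31.7 kcal/mol with zero-point energy.

Counted over 2,211 of the class's steps, the correction has a median of -1.4 kcal/mol; the middle four fifths reach from -1.8 kcal/mol to -0.9 kcal/mol; the step told here lies inside that range.

On a further step of the class take 1.4 kcal/mol off the electronic barrier and keep a margin of 0.5 kcal/mol: that held in at least four of five counted steps.

Tried on this step: 33.2 kcal/mol with 1.4 kcal/mol taken off comes to 31.8 kcal/mol; the calculation gives 31.7 kcal/mol: 0.1 kcal/mol off, inside the margin.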